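Start with what the drawing settles: in `Br[C:5]([CH:9]=[CH2:8])=[CH2:4].Brc1ccc(C[CH:7]=[O:6])cc1>>Brc1ccc(C[C@H:7]2[CH2:8][CH:9]=[C:5](Br)[CH2:4][O:6]2)cc1`, the bromine sits on C5, next to the reacting atom C4, and a methylene of the aryl side chain sits on the aldehyde carbon C7. The other member, `[CH2:8]=[CH:9][C:5](=[CH2:4])C=O`, carries a formyl group on C5 in place of the bromine, and the aldehyde `[O:6]=[CH:7]Cc1ccc(Br)cc1` is the same in both. C5 itself forms no new bond. C4-O6 forms at one end of the diene, C8-C7 forms at the opposite end, and the drawn product is a ring of six atoms.

What should a group on C5 do to the barrier? The forecaster reasoned that a simple aldehyde was a weak partner, dependent on how much electron density the diene could push toward C7. It thought that the bromine would alter that push to a small degree, and that the formyl group would pull density out of the diene. The forecaster concluded that the bromo member would have the lower barrier, and it guessed a size for the gap.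

Unless something else is named, an energy here is an electronic energy at ωB97M-V/def2-TZVP on geometries from B3LYP-D3(BJ)/def2-SVP in the gas phase and a barrier is counted from the separated molecules. The blind forecast that the bromo member would have the lower barrier does not hold: the barrier in electronic energy above the separated molecules at ωB97M-V/def2-TZVP//B3LYP-D3(BJ)/def2-SVP in the gas phase for the bromo member, 24.6 kcal/mol, is higher than that for the formyl member, 18.9 kcal/mol. On the size of the gap, the blind forecast of 3.0 kcal/mol for the gap by which the bromo member would lie below the other, both barriers taken in electronic energy above the separated molecules at ωB97M-V/def2-TZVP//B3LYP-D3(BJ)/def2-SVP in the gas phase, came out 8.7 kcal/mol too large. What, then, separates the two members? The barrier in electronic energy above the separated molecules at ωB97M-V/def2-TZVP//B3LYP-D3(BJ)/def2-SVP in the gas phase of the formyl member lies 5.7 kcal/mol below that of the bromo member.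

What has to be known next is what each transition state looks like. The group stands on C5, beside C4. The bond to ask about is C4-O6. How long is it at the saddle point? C4-O6 at the transition state of the bromo member, 2.04 Å, is longer than that bond at the transition state of the formyl member, 1.98 Å. And the other new bond, at the opposite end of the diene? The bromo member shows C8-C7 at 2.04 Å at the transition state of the bromo member, and the formyl member shows C8-C7 at 2.07 Å at the transition state of the formyl member.

Lengths alone leave open how far the bonding has come. By bond order is meant the Wiberg bond order in the IAO basis, at B3LYP-D3(BJ)/def2-SVP. On that measure, the mean share of their change in bond order that the two forming bonds have made at the transition state of the bromo member, 42%, and that at the transition state of the formyl member, 42%, are about the same. How evenly do the two bonds change? The synchronicity at the transition state of the formyl member, 0.93, is larger than that at the transition state of the bromo member, 0.87. And where on the path does the saddle point stand? The transition state is central in both members.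

Where does each step end? The reaction energy in electronic energy between the separate, relaxed molecules of the two sides at ωB97M-V/def2-TZVP//B3LYP-D3(BJ)/def2-SVP in the gas phase for the formyl member, -32.9 kcal/mol, is lower than that for the bromo member, -29.8 kcal/mol. One last question: what do the barriers look like with the method that supplied the geometries? The barrier in electronic energy above the separated molecules at B3LYP-D3(BJ)/def2-SVP in the gas phase for the formyl member, 12.3 kcal/mol, is lower than that for the bromo member, 17.2 kcal/mol.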